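The drawn reaction is `c1n(ncn1)[C@H:5](C)CCOC(=O)c1ccc(cc1)Cl.c12c(C([N:6](C1=O)[O:3])=O)cccc2>>O(C(c1ccc(cc1)Cl)=O)CC[C:5](n1ncnc1)C.O=C1[N:6](C(c2ccccc21)=O)[OH:3]`. On the left, C5 of the substrate carries a methyl group, a chain that leads to the ester group, a nitrogen of the triazole ring, and H5. In the phthalimide oxyl, O3 is bonded to N6 of the five-membered imide ring and to nothing else. On the right, O3 carries the former H5, and C5 has three neighbours. C5-H5 breaks and H5-O3 forms.

Read left to right, the step is a hydrogen atom transfer to the phthalimide N-oxyl radical.

How high should the barrier be, judged from these drawings alone? The forecaster was shown the structures, the changing bonds, the method and what was asked, and no number. The forecaster reasoned that the step should be close to thermoneutral. It expected the new oxygen-hydrogen bond to be fairly weak because delocalisation onto nitrogen should stabilise the oxyl radical. The forecaster judged that tertiary substitution and the neighbouring nitrogen would weaken C5-H5. The forecaster thought the electron-poor triazole ring would give less stabilisation than an amine. The forecaster reasoned that an electrophilic oxyl radical would meet a polarity mismatch at this hydrogen. The forecaster concluded that the barrier should be typical of oxygen radical abstraction with a nearly neutral driving force. The forecaster argued that zero-point loss of the stretching mode would lower that figure and that the entropy of a tighter, nearly linear arrangement would add some back.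

What should the transition state look like? The forecaster expected a nearly central transition state with the hydrogen nearer oxygen in absolute distance because the oxygen bond would be the shorter one.

What does the calculation say on the barrier? From here on, the zero is the two partners' complex, in gas-phase free energy (low modes after Grimme, 1 atm and 298 K). The neural network potential OrbMol v2 yielded both geometries and energies. The potential aims to copy ωB97M-V/def2-TZVPD. Electronic energies were corrected by a small network taught on like steps at the potential's target DFT level. The climb comes out as a barrier of 23.3 kcal/mol. The blind forecast of 14.0 kcal/mol for the barrier ended up 9.3 kcal/mol too low. The start is one located arrangement of the partners, in one conformer, which need not be the lowest.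

What happens at the bond that joins O3 to the imide ring? The optimised structures have N6-O3 at 1.25 Å at the path's reactant end, N6-O3 at 1.32 Å at the transition state and N6-O3 at 1.36 Å in the path's last minimum.

How far is the hydrogen from carbon at the saddle point? For the bond that breaks, the computation returns C5-H5 measuring 1.09 Å at the reactant end and C5-H5 at 1.34 Å at the saddle point. The forecast of 1.31 Å for C5-H5 lay 0.03 Å too short.

And how far is it from oxygen? The new bond shows H5-O3 at 0.98 Å in the path's last minimum and H5-O3 at 1.21 Å in the transition structure. The forecast of 1.21 Å for H5-O3 was right to the printed digit. The drawing leaves out a hydrogen bond from the former H5 to an ester oxygen, present at the end. Thermal terms were taken from the uncorrected potential.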